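`CC(C)(C)O[C:6]1=[C:7](C)[N:2](C)[C:3](=[O:9])[C:4]1=O`

A methyl group sits on N2 of the molecule on the left, a second methyl group sits on C7, and a tert-butoxy group is held on C6 through its oxygen. C3 and C4 are neighbouring carbonyl carbons, and C3, the one carrying O9, is bonded to N2. The ring of the starting molecule has five atoms. Written out with labels on the reacting atoms, the step is `CC(C)(C)O[C:6]1=[C:7](C)[N:2](C)[C:3](=[O:9])[C:4]1=O>>CC(C)(C)O[C:6](/[C:7](C)=[N:2]/C)=[C:4]=O.[C-:3]#[O+:9]`. The step drawn here, read from left to right, is a loss of carbon monoxide from a pyrrole-2,3-dione to an imidoylketene. One molecule, `C[C:7]1=[C:6](OC(C)(C)C)[C:4](=O)[C:3](=[O:9])[N:2]1C`, stands on the left, and two stand on the right. N2-C3 breaks and C3-C4 breaks; both bonds lie in the ring and share C3. That takes C3 and O9 out of the ring as carbon monoxide, `[C-:3]#[O+:9]`, drawn with a triple bond between C3 and O9, a formal negative charge on C3 and a formal positive charge on O9. The other product, `C/[N:2]=[C:7](\C)[C:6](=[C:4]=O)OC(C)(C)C`, is an open chain with no ring left. In this chain N2-C7 rises to a double bond and C6-C7 drops to a single bond. C4-C6 rises to a double bond, and C4, still bonded to its oxygen, ends as the central carbon of the ketene. The class is one in which one molecule becomes two; a reaction energy here is the product side's energy less the reactant side's, taken between the separate, relaxed molecules of the two sides; the geometries, the harmonic frequencies and the energies all come from one level, B3LYP-D3(BJ)/def2-SVP in the gas phase. This step's reaction energy: 48.9 kcal/mol in electronic energy, 44.0 kcal/mol with zero-point energy; the correction is -4.9 kcal/mol. Every vibration keeps some energy even at absolute zero, its zero-point energy; two molecules made from one have fewer vibrations together than the one had. Over 8,144 computed steps of every class in which one molecule becomes two (up to 24 non-hydrogen atoms), -3.8 kcal/mol is the median correction, and from -5.0 kcal/mol to -2.4 kcal/mol lie four in five; a step of an unknown class can go by this: take 3.8 kcal/mol off its electronic reaction energy, give or take 1.4 kcal/mol. Among 226 counted steps of this class the median correction is -4.8 kcal/mol; -5.1 kcal/mol to -4.6 kcal/mol holds four in five; the step told here stands inside that range. The reaction energy with zero-point energy of a further step of this class is estimated by its electronic reaction energy less 4.8 kcal/mol, the margin being 0.3 kcal/mol (how far that range reaches from its median); it is the correction's spread that the margin measures: how accurate the reaction energy is at this level is another matter. The coarser rule, worked on this step, gives 45.1 kcal/mol where the calculation has 44.0 kcal/mol: 1.1 kcal/mol apart, inside the coarser rule's margin of 1.4 kcal/mol. The class's rule on this step: 48.9 kcal/mol less 4.8 kcal/mol gives 44.1 kcal/mol, 0.1 kcal/mol from the computed 44.0 kcal/mol, inside the class's margin of 0.3 kcal/mol; on this step the class's rule is the closer of the two. With the geometries unchanged, a better level, ωB97M-V/def2-TZVP, gives this step an electronic reaction energy of +37.3 kcal/mol.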